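Start at the reactant end of the path, with nothing but the structures. The step on trial is drawn as `COC[C:5]#[N+:6][CH-:7]/[CH:8]=[C:3](/C)[CH3:9]>>COC/[CH:5]=[N:6]/[CH:7]=[CH:8]\[C:3](C)=[CH2:9]`. The step drawn here, read from left to right, is a [1,6] shift of hydrogen from a methyl group, cis to the dipole on the far carbon of the vinyl group, to the nitrile carbon of a C-vinyl nitrile ylide, giving a 2-azatriene.

Take nothing on trust, not even the drawing: check it atom by atom. On the left, C5 carries a methoxymethyl group and is triply bonded to N6. N6 bears a formal positive charge, and C7 beside it bears a formal negative charge. C7 is joined to C8, C8 is double-bonded to C3, and C3 carries two methyl groups. C9 is the carbon of one of them, and H9 is bonded to C9. On the right, the formal charges are gone: the former H9 is bonded to C5, C5 is double-bonded to N6, and C3 carries one methyl group and a methylene end, C9. Count the hydrogens on C9: three on the left, two on the right. C5 has none on the left and one on the right. The two sides hold the same atoms, and H9 alone changes its carbon.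

As drawn, H9-C5 forms and H9-C9 breaks. C9-C3 rises to a double bond, C8-C7 rises to a double bond, and C3-C8 drops to a single bond.

Two conventions come ahead of any figure. One concerns the energies: unless the sentence names something else, read every energy as electronic energy at B3LYP-D3(BJ)/def2-SVP in the gas phase and every barrier as measured from the minimum at the reactant end of the path. The other concerns the bonds: the charges are IAO charges and the bond orders are of Wiberg's kind, in the IAO basis.

Where does H9 stand between C9 and C5? 2% of the way along the stretch of the path in which the bonds change, the electronic energy at B3LYP-D3(BJ)/def2-SVP in the gas phase lies 4.5 kcal/mol above the minimum at the reactant end of the path; H9-C5 measures 2.08 Å (bond order 0.05), H9-C9 measures 1.12 Å (0.89).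

Where does the transition state for the transfer of H9 lie? 55% of the stretch of the path in which the bonds change lies before the transition state. Is that per cent also the measure of how far the bonds around H9 have changed? Judged by how far the bond changes have come at the transition state, 45% on average (under 40% early, over 60% late), the transition state is central; the per cent of the stretch says where it lies on the way, which is another measure.

How high is the transition state for H9? The calculation gives a barrier of 11.2 kcal/mol above the minimum at the reactant end of the path, in electronic energy at B3LYP-D3(BJ)/def2-SVP in the gas phase. Set beside it stands a barrier of 14.3 kcal/mol above the minimum at the reactant end of the path, in electronic energy at ωB97M-V/def2-TZVP//B3LYP-D3(BJ)/def2-SVP in the gas phase. The path has a single stage.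

Which of C5 and C9 holds H9 at the next point worth checking? 75% of the way along the stretch of the path in which the bonds change, the electronic energy at B3LYP-D3(BJ)/def2-SVP in the gas phase lies 2.9 kcal/mol above the minimum at the reactant end of the path; H9-C5 measures 1.13 Å (bond order 0.78), H9-C9 measures 1.72 Å (0.13). The path goes on beyond the point at 75% of that stretch: the energy there is still 18.4 kcal/mol above the minimum at the product end of the path. The calculation puts the whole step at a reaction energy that comes to -15.5 kcal/mol between the minima at the two ends of the path, in electronic energy at B3LYP-D3(BJ)/def2-SVP in the gas phase.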